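`CCC(=O)C(C)(C)[C:4]#[CH:6].C[S:8][OH:9]>>CCC(=O)C(C)(C)/[CH:4]=[CH:6]/[S@:8](C)=[O:9]`

`CC(C)(OC(F)(F)F)[C:4]#[CH:6].C[S:8][OH:9]>>CC(C)(OC(F)(F)F)/[CH:4]=[CH:6]/[S@:8](C)=[O:9]`

Read from left to right, both reactions drawn here are of one class: each is a syn addition of a sulfenic acid to an alkyne over five centres, giving the vinyl sulfoxide.

Both reactions share one partner and one set of reacting atoms. The partner is methanesulfenic acid: a methyl group on sulfur S8, which carries O9, and O9 carries H9. The other molecule in each case is a terminal alkyne, with C6 as its end carbon, bearing a hydrogen, and C4 as its inner carbon. In the propanoyl member and the trifluoromethoxy member alike, C4-H9 forms, C6-S8 forms and O9-H9 breaks, S8-O9 goes from a single to a double bond, and C4-C6, a triple bond in the alkyne, is a double bond in the product. C4 is bonded to a quaternary carbon that also bears two methyl groups; this carbon gains and loses no bond. The one group that is changed stands on that carbon, with its bonding atom two bonds from C4: a propanoyl group, attached through its carbonyl carbon, in the propanoyl member, and a trifluoromethoxy group, attached through its oxygen, in the trifluoromethoxy member. Each product is an alkene with the former H9 on C4 and the sulfoxide sulfur S8 on C6, its methyl group and O9 still in place; the quaternary carbon and S8 stand trans across C4-C6.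

All barriers here come from one level, B3LYP-D3(BJ)/def2-SVP, in the gas phase; both kinds of energy are asked on one set of geometries, optimised at B3LYP-D3(BJ)/def2-SVP, with the harmonic frequencies from there; gaps of 1.0 kcal/mol or less are left uncalled; the zero of both barriers is the separated molecules; for the free energies every molecule counts as an ideal gas at 1 atm and 298.15 K; from two separated molecules a barrier in free energy also counts the free motion that is lost when the two move as one at the saddle point, which the electronic energy leaves out.

In electronic energy the calculation gives 8.6 kcal/mol for the propanoyl member and 5.4 kcal/mol for the trifluoromethoxy member: the trifluoromethoxy member has the lower one, by 3.2 kcal/mol.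

In free energy, the propanoyl member has a barrier of 19.7 kcal/mol and the trifluoromethoxy member one of 16.7 kcal/mol, a gap of 3.0 kcal/mol with the trifluoromethoxy member as the lower.

The change from electronic energy to free energy moves the propanoyl member's barrier by +11.1 kcal/mol and the trifluoromethoxy member's by +11.3 kcal/mol; with its sign, as the trifluoromethoxy member's barrier less the propanoyl member's, the gap reads -3.2 kcal/mol and then -3.0 kcal/mol: a move of 0.2 kcal/mol.

Taking the counted pairs of the class together, 212 pairs of 169 reactions, the median size of a barrier's move is 10.8 kcal/mol, that of a gap's move 0.3 kcal/mol; 0.7 kcal/mol or less holds for eight of ten gaps; the order that is called in electronic energy, in 99 pairs, stands in free energy in 86, is turned round in none and is too close to call in 13; the count holds this pair too.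

As for a further pair of this class, take the gap in electronic energy as the estimate of the gap in free energy, usually to within 0.7 kcal/mol; against a gap's 0.3 kcal/mol, a barrier's own median move is 10.8 kcal/mol: twice as much or more; none of these numbers says how accurate the harmonic treatment is.

With 0.2 kcal/mol, the move of this pair's gap lies within the 0.7 kcal/mol that eight of ten keep; the pair's order holds: the trifluoromethoxy member has the lower barrier in electronic energy and in free energy.

How often such an estimate holds was counted on some computed cases of the class; for further cases it may hold less often.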